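`C[C@@:2]1(c2ccccc2F)[CH:8]=[CH:7][O:5]1`

A: Start at C2. It carries a methyl group and a phenyl ring with fluorine ortho to the attachment, and it is bonded to O5 and C8. C8 and C7 each bear one hydrogen and are joined by a drawn double bond, and O5 is bonded to C7.

B: Write the reaction out.

A: `C[C@@:2]1(c2ccccc2F)[CH:8]=[CH:7][O:5]1>>C/[C:2](c1ccccc1F)=[CH:8]/[CH:7]=[O:5]`

B: Which bonds change?

A: O5-C2 breaks. C8-C2 rises to a double bond, O5-C7 rises to a double bond, and C7-C8 drops to a single bond.

A: The step drawn here, read from left to right, is a four-electron ring opening of a 2H-oxete.

B: How high is the barrier, then? And how far does that number move with the kind of energy, with the level and with the medium?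

A: What follows is electronic energy at ωB97M-V/def2-TZVP on geometries from B3LYP-D3(BJ)/def2-SVP in the gas phase wherever nothing else is named, with each barrier counted from the reactant at its lowest located minimum. On that footing the step has a barrier in electronic energy above the reactant at its lowest located minimum at ωB97M-V/def2-TZVP//B3LYP-D3(BJ)/def2-SVP in the gas phase that comes to 30.9 kcal/mol.

B: Now add the zero-point energy.

A: The step then has a barrier in electronic energy with zero-point energy above the reactant at its lowest located minimum at ωB97M-V/def2-TZVP//B3LYP-D3(BJ)/def2-SVP in the gas phase that comes to 28.9 kcal/mol.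

B: What is the enthalpy of activation, strictly?

A: It is the heat taken up at constant pressure in reaching the saddle point. Here the calculation finds a barrier in enthalpy above the reactant at its lowest located minimum at ωB97M-V/def2-TZVP//B3LYP-D3(BJ)/def2-SVP in the gas phase that comes to 29.2 kcal/mol.

B: And free energy?

A: The step shows a barrier in free energy (harmonic, 1 atm) above the reactant at its lowest located minimum at ωB97M-V/def2-TZVP//B3LYP-D3(BJ)/def2-SVP in the gas phase that comes to 28.3 kcal/mol.

B: What happens with the low modes treated separately?

A: That treatment gives a barrier in free energy (low modes after Grimme, 1 atm) above the reactant at its lowest located minimum at ωB97M-V/def2-TZVP//B3LYP-D3(BJ)/def2-SVP in the gas phase that comes to 28.5 kcal/mol.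

B: Then the standard state.

A: The harmonic treatment gives a barrier in free energy (harmonic, 1 M) above the reactant at its lowest located minimum at ωB97M-V/def2-TZVP//B3LYP-D3(BJ)/def2-SVP in the gas phase that comes to 28.3 kcal/mol. With the low modes treated separately, the step has a barrier in free energy (low modes after Grimme, 1 M) above the reactant at its lowest located minimum at ωB97M-V/def2-TZVP//B3LYP-D3(BJ)/def2-SVP in the gas phase that comes to 28.5 kcal/mol.

B: Keep the geometries and change the functional. What comes out?

A: With the saddle point and the minima on both sides kept as optimised at B3LYP-D3(BJ)/def2-SVP, the barrier in electronic energy above the reactant at its lowest located minimum in the gas phase comes to 26.4 kcal/mol at B3LYP-D3(BJ)/def2-SVP, 35.1 kcal/mol at M06-2X/6-31G(d), 30.5 kcal/mol at PBE0-D3(BJ)/def2-SVP, 32.6 kcal/mol at ωB97X-D/def2-SVP and 30.9 kcal/mol at ωB97M-V/def2-TZVP.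

B: Counted against the level of the geometry itself, what are the shifts?

A: In electronic energy in the gas phase, the change from B3LYP-D3(BJ)/def2-SVP to PBE0-D3(BJ)/def2-SVP//B3LYP-D3(BJ)/def2-SVP raises the barrier, counted from the reactant at its lowest located minimum, by 4.1 kcal/mol.

B: Go on.

A: In electronic energy in the gas phase, the change from B3LYP-D3(BJ)/def2-SVP to ωB97X-D/def2-SVP//B3LYP-D3(BJ)/def2-SVP raises the barrier, counted from the reactant at its lowest located minimum, by 6.2 kcal/mol. Next, in electronic energy in the gas phase, the change from B3LYP-D3(BJ)/def2-SVP to M06-2X/6-31G(d)//B3LYP-D3(BJ)/def2-SVP raises the barrier, counted from the reactant at its lowest located minimum, by 8.7 kcal/mol.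

B: Now put a continuum around the molecule. What does the less polar of the two media do?

A: Going from the gas phase to a conductor-like polarizable continuum model of toluene at B3LYP-D3(BJ)/def2-SVP, in electronic energy, lowers the barrier, counted from the reactant at its lowest located minimum, by 1.6 kcal/mol. With the second model, going from the gas phase to the SMD (solvation model based on density) continuum model of toluene at B3LYP-D3(BJ)/def2-SVP, in electronic energy, lowers the barrier, counted from the reactant at its lowest located minimum, by 1.3 kcal/mol.

B: And the other medium?

A: Going from the gas phase to a conductor-like polarizable continuum model of acetonitrile at B3LYP-D3(BJ)/def2-SVP, in electronic energy, lowers the barrier, counted from the reactant at its lowest located minimum, by 3.1 kcal/mol. With the second model, going from the gas phase to the SMD (solvation model based on density) continuum model of acetonitrile at B3LYP-D3(BJ)/def2-SVP, in electronic energy, lowers the barrier, counted from the reactant at its lowest located minimum, by 2.8 kcal/mol.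

B: Where does the step lead?

A: The step has a reaction energy in electronic energy between the minima at the two ends of the path at B3LYP-D3(BJ)/def2-SVP in the gas phase that comes to -25.4 kcal/mol. It also has a reaction energy in electronic energy between the minima at the two ends of the path at ωB97M-V/def2-TZVP//B3LYP-D3(BJ)/def2-SVP in the gas phase that comes to -20.4 kcal/mol.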